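How high is the barrier on each of the two ways in which `[O-][N+]#CBr` can add to `C=CC(=O)OCC#N`, and what sets the two transition states apart?

In `Br[C:7]#[N+:8][O-:1]` the bromine sits on C7, C7 is bonded to N8, and N8 carries O1, the atom with the formal negative charge. In `N#CCOC(=O)[CH:5]=[CH2:6]` the ester group sits on C5, and C6 is the unsubstituted methylene end of the double bond. The outer atoms C7 and O1 must each bond to one of C5 and C6, and two pairings exist. On the path named substituted carbon at carbon, C7-C5 and O1-C6 form, giving `N#CCOC(=O)[C@H:5]1[CH2:6][O:1][N:8]=[C:7]1Br`, where the ester-bearing C5 is bonded to the bromine-bearing C7. On the path named substituted carbon at oxygen, C7-C6 and O1-C5 form, giving `N#CCOC(=O)[C@H:5]1[CH2:6][C:7](Br)=[N:8][O:1]1`, where the ester-bearing C5 is bonded to O1. Each product holds a five-membered ring of O1, N8, C7, C5 and C6. On both paths two bonds form, C5-C6 drops to a single bond, and C7-N8 drops from a triple to a double bond.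

The forecaster reasoned that the filled orbital of the dipole and the empty orbital of the alkene would govern the pairing. It reasoned that the ester group should put the larger coefficient of that empty orbital on C6. The forecaster mistakenly thought that the larger coefficient of the filled orbital would sit on C7, not on O1; in a nitrile oxide it sits on the oxygen. The forecaster argued that bromine on C7 and the ester group on C5 would stand in each other's way at C7-C5. The forecaster expected that the substituted carbon at oxygen path would have the lower barrier.

The level is ωB97M-V/def2-TZVP//B3LYP-D3(BJ)/def2-SVP in the gas phase and the energies are given in electronic energy, unless something else is named; a barrier is counted from the separated molecules. The blind forecast that the substituted carbon at oxygen path would have the lower barrier does not hold: the barrier in electronic energy above the separated molecules at ωB97M-V/def2-TZVP//B3LYP-D3(BJ)/def2-SVP in the gas phase on the substituted carbon at carbon path, 7.7 kcal/mol, and that on the substituted carbon at oxygen path, 7.1 kcal/mol, are about the same.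

In both transition states the ester carbonyl group is s-cis to the reacting C5-C6 double bond, and in each the reacting atoms form a ring of five atoms. The two forming bonds are the place to look next. Along the substituted carbon at carbon path the optimised structure has 2.30 Å for C7-C5 and 2.20 Å for O1-C6 at the transition state of the substituted carbon at carbon path. Along the substituted carbon at oxygen path the saddle point has 2.21 Å for C7-C6 and 2.45 Å for O1-C5 at the transition state of the substituted carbon at oxygen path. The partners differ between these two structures: C7 meets C5 in one and C6 in the other, and O1 meets the remaining alkene carbon.

Back at the barriers, the barrier in electronic energy above the separated molecules at ωB97M-V/def2-TZVP//B3LYP-D3(BJ)/def2-SVP in the gas phase of the substituted carbon at oxygen path and that of the substituted carbon at carbon path lie 0.6 kcal/mol apart, which counts as about the same. The substituted carbon at oxygen path and the substituted carbon at carbon path lie too close to name a winner.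

What distinguishes the two transition states, then? Bond orders are Wiberg bond orders in the IAO basis, at B3LYP-D3(BJ)/def2-SVP. How far have the forming bonds come? In terms of progress, the mean share of their change in bond order that the two forming bonds have made at the transition state of the substituted carbon at carbon path, 27%, and that at the transition state of the substituted carbon at oxygen path, 23%, are about the same. Where do the two saddle points stand on their paths? The transition state is early in both paths. And how evenly do the two forming bonds move? The synchronicity at the transition state of the substituted carbon at carbon path, 0.94, is larger than that at the transition state of the substituted carbon at oxygen path, 0.77. Bond by bond, O1-C6 and C7-C5 are about equally far along at the transition state of the substituted carbon at carbon path.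

The two ring products come next: the reaction energy in electronic energy between the separate, relaxed molecules of the two sides at ωB97M-V/def2-TZVP//B3LYP-D3(BJ)/def2-SVP in the gas phase on the substituted carbon at carbon path, -53.0 kcal/mol, and that on the substituted carbon at oxygen path, -54.0 kcal/mol, are about the same. Last comes the barrier at the level of the geometry: the barrier in electronic energy above the separated molecules at B3LYP-D3(BJ)/def2-SVP in the gas phase on the substituted carbon at carbon path, 2.7 kcal/mol, and that on the substituted carbon at oxygen path, 2.3 kcal/mol, are about the same.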